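Let us write the step on the board and read it slowly: `Brc1ccc([C:6]#[CH:7])cc1.C[B:5](Cl)[Cl:2]>>C[B:5](Cl)/[C:6](c1ccc(Br)cc1)=[CH:7]\[Cl:2]`. On the left, C6 carries the bromophenyl ring and C7 carries a hydrogen, and the two carbons are joined by a triple bond. On the other molecule, B5 carries a methyl group and two chlorines, one of which is Cl2. On the right, B5 sits on C6, Cl2 sits on C7, and the two carbons are drawn with a double bond. Reading across the arrow, C6-B5 forms, C7-Cl2 forms and B5-Cl2 breaks. As drawn, from left to right, this step is a haloboration of an alkyne, boron and the halogen adding to one side over four centres.

We locate the saddle point and the minima on both sides at B3LYP-D3(BJ)/def2-SVP, and we keep those structures for everything that comes. Each other level on our list is a single point on them. So we have three questions. How high is the barrier at the level of the geometry? What is the reaction energy there? And what does each of the other levels give for these same structures?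

We need a convention for the numbers. The level is B3LYP-D3(BJ)/def2-SVP in the gas phase, the energies are given in electronic energy and a barrier is counted from the separated molecules, unless something else is named. Our starting entry is a barrier of 17.0 kcal/mol above the separated molecules, in electronic energy at B3LYP-D3(BJ)/def2-SVP in the gas phase. Across the whole step, the calculation has a -15.2 kcal/mol reaction energy between the separate, relaxed molecules of the two sides, in electronic energy at B3LYP-D3(BJ)/def2-SVP in the gas phase.

Now we keep the basis set and remove the dispersion term. That single point shows a barrier of 25.9 kcal/mol above the separated molecules, in electronic energy at B3LYP/def2-SVP//B3LYP-D3(BJ)/def2-SVP in the gas phase. Its companion entry is a -7.7 kcal/mol reaction energy between the separate, relaxed molecules of the two sides, in electronic energy at B3LYP/def2-SVP//B3LYP-D3(BJ)/def2-SVP in the gas phase. At B3LYP-D3(BJ)/def2-SVP, in electronic energy, the D3(BJ) dispersion term lowers the barrier, counted from the separated molecules, by 8.9 kcal/mol.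

Next we restore the dispersion term and change the basis set alone, beginning with the Pople set. Here we write down a barrier of 16.4 kcal/mol above the separated molecules, in electronic energy at B3LYP-D3(BJ)/6-31G(d)//B3LYP-D3(BJ)/def2-SVP in the gas phase. Beside it goes a -16.6 kcal/mol reaction energy between the separate, relaxed molecules of the two sides, in electronic energy at B3LYP-D3(BJ)/6-31G(d)//B3LYP-D3(BJ)/def2-SVP in the gas phase. Set against B3LYP-D3(BJ)/def2-SVP, B3LYP-D3(BJ)/6-31G(d)//B3LYP-D3(BJ)/def2-SVP moves the barrier, counted from the separated molecules, by 0.6 kcal/mol: the two values count as about the same; both barriers are in electronic energy in the gas phase.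

The triple-zeta set comes next on the board, with a barrier of 20.9 kcal/mol above the separated molecules, in electronic energy at B3LYP-D3(BJ)/def2-TZVP//B3LYP-D3(BJ)/def2-SVP in the gas phase. For the two sides we note a -12.1 kcal/mol reaction energy between the separate, relaxed molecules of the two sides, in electronic energy at B3LYP-D3(BJ)/def2-TZVP//B3LYP-D3(BJ)/def2-SVP in the gas phase. Set against B3LYP-D3(BJ)/def2-SVP, B3LYP-D3(BJ)/def2-TZVP//B3LYP-D3(BJ)/def2-SVP raises the barrier, counted from the separated molecules, by 3.9 kcal/mol; both barriers are in electronic energy in the gas phase.

Now we leave this family of levels and try another functional on the Pople set, which brings a barrier of 19.6 kcal/mol above the separated molecules, in electronic energy at M06-2X/6-31G(d)//B3LYP-D3(BJ)/def2-SVP in the gas phase. The entry for the two sides is a -14.3 kcal/mol reaction energy between the separate, relaxed molecules of the two sides, in electronic energy at M06-2X/6-31G(d)//B3LYP-D3(BJ)/def2-SVP in the gas phase. Set against B3LYP-D3(BJ)/def2-SVP, M06-2X/6-31G(d)//B3LYP-D3(BJ)/def2-SVP raises the barrier, counted from the separated molecules, by 2.6 kcal/mol; both barriers are in electronic energy in the gas phase.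

One name remains on our list, and it uses the triple-zeta set again. The calculation there has a barrier of 20.6 kcal/mol above the separated molecules, in electronic energy at ωB97M-V/def2-TZVP//B3LYP-D3(BJ)/def2-SVP in the gas phase. We add a -12.2 kcal/mol reaction energy between the separate, relaxed molecules of the two sides, in electronic energy at ωB97M-V/def2-TZVP//B3LYP-D3(BJ)/def2-SVP in the gas phase. Set against B3LYP-D3(BJ)/def2-SVP, ωB97M-V/def2-TZVP//B3LYP-D3(BJ)/def2-SVP raises the barrier, counted from the separated molecules, by 3.6 kcal/mol; both barriers are in electronic energy in the gas phase.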